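The problem concerns the fragmentation `C=[C:8]([CH:4]1[O:5][CH2:7]1)[C:1](C)(C)C>>C=[C:8]=[CH:4][C:1](C)(C)C.[O:5]=[CH2:7]`, in which the reactant `C=C(C1CO1)C(C)(C)C` gives the allene `C=C=CC(C)(C)C` and formaldehyde `C=O`. How high is the barrier, and how long are the four forming and breaking bonds at the transition state? The convention for the answer: unless something else is named, an energy here is an electronic energy at B3LYP-D3/TZVP in the gas phase, and a barrier is counted from the reactant as the data set optimised it on its own. The RGD1 data set reports no path followed from this saddle point at a DFT level; it assigned the saddle point to this reaction with a trained classifier; the energies, at B3LYP-D3/TZVP, are the set's own, and the bond orders and charges are ours, at B3LYP-D3(BJ)/def2-SVP on the set's geometries.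

The solution begins with the drawn structures. In the reactant C4 is a member of a three-membered ring with O5 and C7, and it carries C8 as its substituent. C8 bears a terminal methylene group by a double bond and the tert-butyl carbon C1. In the products O5 and C7 belong to formaldehyde, and C1 is bonded to C4. Four bonds are therefore made or unmade. C1-C4 forms. C1-C8 breaks. C4-C7 breaks, and C4-O5 breaks. Beside these, C4-C8 rises to a double bond, and C7-O5 rises to a double bond.

The question of the barrier comes next. The forecaster reasoned that loss of formaldehyde alone would leave a costly carbene at C4. It reasoned that the shift of the tert-butyl group would turn that carbon into one end of an allene, so that the favourable shift should be coupled to the costly extrusion in one event. The forecaster mistakenly judged the tert-butyl group to be a poor migrating group, though tertiary alkyl groups generally migrate well to electron-deficient centres. It expected the vinyl unit to stabilise the developing electron deficiency at C4. The opening of the small ring was expected to repay only part of the cost of the extrusion. For this reaction the calculation gives a barrier in electronic energy at B3LYP-D3/TZVP in the gas phase (above the reactant as the data set optimised it on its own) that comes to 85.4 kcal/mol. On the barrier: the blind forecast of 52.0 kcal/mol for the barrier in electronic energy at B3LYP-D3/TZVP in the gas phase (above the reactant as the data set optimised it on its own) was 33.4 kcal/mol too low. For the two sides the calculation gives a reaction energy of 12.6 kcal/mol in electronic energy at B3LYP-D3/TZVP in the gas phase (between the molecules of the two sides, each as the data set optimised it on its own). The way back from allene and formaldehyde has a reverse barrier of 72.8 kcal/mol in electronic energy at B3LYP-D3/TZVP in the gas phase (above the separate products, each as the data set optimised it on its own).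

The next question is the shape of the ring at the saddle point. The forecaster expected the carbon-carbon bond of the ring to give way before the carbon-oxygen bond. It reasoned that a lone pair on oxygen would keep a partial bond to C4 while C7 departed to become the carbonyl carbon. The geometry from the calculation has C4-C7 at 1.64 Å at the transition state and C4-O5 at 2.26 Å. On the ring carbon-carbon bond: the forecast of 2.25 Å for C4-C7 was 0.61 Å too long. On the ring carbon-oxygen bond: the forecast of 1.95 Å for C4-O5 was 0.31 Å too short.

Bond orders describe the same picture, and a definition is needed: by bond order is meant the Wiberg bond order in the IAO basis, by charge the IAO charge, at B3LYP-D3(BJ)/def2-SVP on the data set's geometries. For the two ring bonds, the bond order of C4-O5 at the transition state, 0.20, is smaller than that of C4-C7, 0.76. As shares of the change between reactant and product, C4-O5 stands at 79% of its change in bond order at the transition state, and C4-C7 stands at 22% of its change in bond order. The oxygen atom appears as O5 with a charge of -0.61 e.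

The remaining question is where the tert-butyl carbon stands between its two partners. The calculation places C1-C4 at 2.00 Å and C1-C8 at 2.13 Å. The corresponding bond orders show C1-C4 with a bond order of 0.43 and C1-C8 with a bond order of 0.37. For the position of the saddle point as a whole, the four forming and breaking bonds have made 52% of their change in bond order on average, and this is a central transition state.

In short: a barrier of 85.4 kcal/mol in electronic energy at B3LYP-D3/TZVP in the gas phase (above the reactant as the data set optimised it on its own); C1-C4 at 2.00 Å and C1-C8 at 2.13 Å and C4-C7 at 1.64 Å and C4-O5 at 2.26 Å at the transition state.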